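`C[C@:1]1(c2ccncc2)[CH:5]=[CH:3][CH2:6][S:2]1(=O)=O>>C/[C:1](c1ccncc1)=[CH:5]\[CH:3]=[CH2:6].O=[S:2]=O`

`COc1ccc([C@:1]2(C)[CH:5]=[CH:3][CH2:6][S:2]2(=O)=O)cc1>>COc1ccc(/[C:1](C)=[CH:5]/[CH:3]=[CH2:6])cc1.O=[S:2]=O`

Each of the two reactions drawn here, read from left to right, is a cheletropic loss of sulfur dioxide from a 3-sulfolene to a diene.

One swap separates the two reactants: the aryl group on C1. The 4-pyridyl member has a pyridine ring there, joined through the carbon opposite its nitrogen; the 4-methoxyphenyl member has a benzene ring, with a methoxy group on the carbon opposite the join. Everything else in the drawings is shared, except that C1 is drawn with opposite handedness in the two reactants, which does not affect the barriers. Each reactant is a five-membered ring of one sulfur and four carbons. S2 bears two oxygens and is bonded to C1 and C6. C5 and C3 are joined by the ring's double bond, and C3 is bonded to C6, a methylene carbon. C1 carries four groups: the methyl group, the aryl group, C5 and S2.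

In both members, C1-S2 and C6-S2 break, and S2 leaves with its two oxygens. No bond forms between atoms that were unconnected. Along the carbon chain, C1-C5 rises to a double bond, C3-C6 rises to a double bond, and C5-C3 drops to a single bond. The aryl group sits directly on C1, an atom that loses its bond to sulfur. The pyridine nitrogen and the methoxy group stand outside the reacting atoms. The products are sulfur dioxide and an open-chain diene running C1, C5, C3, C6, with C6 as its methylene end and the methyl and aryl groups on C1.

No lower barrier is named where the two lie within 1.0 kcal/mol; every barrier below is an electronic energy in the gas phase; a barrier means, for both members, the height above the reactant at its lowest located minimum; each structure is the one optimised at B3LYP-D3(BJ)/def2-SVP, whatever the level of its energy.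

The 4-pyridyl member's barrier stands at 18.1 kcal/mol and the 4-methoxyphenyl member's at 17.2 kcal/mol at B3LYP-D3(BJ)/def2-SVP: the two lie 0.9 kcal/mol apart, too close to call.

For the 4-pyridyl member the barrier at B3LYP-D3(BJ)/def2-TZVP is 22.2 kcal/mol, for the 4-methoxyphenyl member it is 20.8 kcal/mol; the 4-methoxyphenyl member's is the lower by 1.4 kcal/mol.

From B3LYP-D3(BJ)/def2-SVP to B3LYP-D3(BJ)/def2-TZVP the 4-pyridyl member's barrier moves by +4.1 kcal/mol and the 4-methoxyphenyl member's by +3.6 kcal/mol; taken as the 4-methoxyphenyl member's barrier less the 4-pyridyl member's, the gap is -0.9 kcal/mol at B3LYP-D3(BJ)/def2-SVP and -1.4 kcal/mol at B3LYP-D3(BJ)/def2-TZVP, a move of 0.5 kcal/mol.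

Among 438 counted pairs that 294 reactions of the class form, by size, the median move is 4.9 kcal/mol for a barrier and 0.5 kcal/mol for a gap, and eight gaps of ten move by 1.2 kcal/mol or less; among the 266 pairs with a called gap at B3LYP-D3(BJ)/def2-SVP the order is the same at B3LYP-D3(BJ)/def2-TZVP for 223, the other way round for none and too close to call for 43; this pair is among those counted.

Where a further pair of the class comes in, the gap at B3LYP-D3(BJ)/def2-TZVP is usually found within 1.2 kcal/mol of the gap at B3LYP-D3(BJ)/def2-SVP; a barrier by itself moves by 4.9 kcal/mol in the median, at least twice as far as a gap (0.5 kcal/mol); the 1.2 kcal/mol comes from the spread of the gaps' moves and says nothing of the error of either level.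

For this pair the gap's move is 0.5 kcal/mol: within the 1.2 kcal/mol that covers eight cases of ten; and an order that cannot be called at B3LYP-D3(BJ)/def2-SVP is called at B3LYP-D3(BJ)/def2-TZVP: the lower barrier is the 4-methoxyphenyl member's.

How often such an estimate holds was counted on some computed cases of the class; for further cases it may hold less often.

Outside that comparison, on the same geometries, the more reliable ωB97M-V/def2-TZVP gives barriers of 32.6 kcal/mol for the 4-pyridyl member and 31.8 kcal/mol for the 4-methoxyphenyl member.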